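`[H]/[N:8]=[C:9](\C[CH2:4][CH:3](C)[CH3:6])OC`

Six atoms carry the whole change at the saddle point, joined in a ring: H6, C6, C3, C4, C9 and N8. The starting material is `[H]/N=C(\CCC(C)C)OC`, written with labels as `[H]/[N:8]=[C:9](\C[CH2:4][CH:3](C)[CH3:6])OC`. It is an open chain. At one end sits the carbon-nitrogen double bond C9-N8, with a methoxy group on C9. At the other end sits the branched carbon C3 with its methyl group C6, and H6 is one of the hydrogens on C6.

Going round the ring, the bookkeeping is plain. H6 leaves its carbon: C6-H6 breaks. It lands on nitrogen, where N8-H6 forms. The chain is cut where C3-C4 breaks. The freed methylene C4 turns back on the imidate carbon, and C4-C9 forms. In the drawn structures C3-C6 rises to a double bond and C9-N8 drops to a single bond. Two molecules come out: propene, `C=CC`, and `COC1(N)CC1`, a three-membered carbon ring whose substituted carbon bears both the methoxy group and the new amino group.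

The saddle point and the minima on either side of it were optimised at B3LYP-D3(BJ)/def2-SVP; the other levels are single points on those same structures. Two questions are open for someone who meets such a number in a paper. How high is the climb to this saddle point? And how much does the answer depend on the level that is quoted?

A word on conventions comes before any energy: what follows is electronic energy at B3LYP-D3(BJ)/def2-SVP in the gas phase wherever nothing else is named, with each barrier counted from the minimum at the reactant end of the path. For the climb, the barrier in electronic energy above the minimum at the reactant end of the path in the gas phase, always with the saddle point and the minima on both sides as optimised at B3LYP-D3(BJ)/def2-SVP, comes to 84.4 kcal/mol at B3LYP-D3(BJ)/def2-SVP, 90.1 kcal/mol at M06-2X/def2-TZVP and 92.2 kcal/mol at ωB97M-V/def2-TZVP.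

The reaction energy is the next thing to ask about. At the geometry's own level the calculation gives a reaction energy of 43.4 kcal/mol in electronic energy between the minima at the two ends of the path at B3LYP-D3(BJ)/def2-SVP in the gas phase. The next level in turn yields a reaction energy of 39.5 kcal/mol in electronic energy between the minima at the two ends of the path at M06-2X/def2-TZVP//B3LYP-D3(BJ)/def2-SVP in the gas phase. The remaining one returns a reaction energy of 41.5 kcal/mol in electronic energy between the minima at the two ends of the path at ωB97M-V/def2-TZVP//B3LYP-D3(BJ)/def2-SVP in the gas phase.

That leaves the shifts in the barrier, taken in the same order of levels. For the one, set against B3LYP-D3(BJ)/def2-SVP, M06-2X/def2-TZVP//B3LYP-D3(BJ)/def2-SVP raises the barrier, counted from the minimum at the reactant end of the path, by 5.7 kcal/mol, both in electronic energy in the gas phase. For the other, set against B3LYP-D3(BJ)/def2-SVP, ωB97M-V/def2-TZVP//B3LYP-D3(BJ)/def2-SVP raises the barrier, counted from the minimum at the reactant end of the path, by 7.8 kcal/mol, both in electronic energy in the gas phase.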